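`Br[c:1]1o[cH:8][cH:9][cH:2]1.O=C[C:6](F)=[CH2:4]`

Six atoms carry the change, and at the saddle point they close a ring: C1, C2, C9 and C8 of the furan `Brc1ccco1`, then C4 and C6 of the fluorinated enal `C=C(F)C=O`. With labels the step is written `Br[c:1]1o[cH:8][cH:9][cH:2]1.O=C[C:6](F)=[CH2:4]>>O=C[C@@:6]1(F)[C@@:1]2(Br)O[C@H:8]([CH:9]=[CH:2]2)[CH2:4]1`. C1 bears the bromine and is joined to the ring oxygen, as is C8. C6 bears the fluorine and the aldehyde group, and C4 is the methylene end. Two new bonds are needed: C1-C6 forms and C8-C4 forms. Inside the furan, C1-C2 drops to a single bond, C9-C8 drops to a single bond, and C2-C9 rises to a double bond. In the enal, C6-C4 drops to a single bond. The product `O=C[C@:6]1(F)[CH2:4][C@H:8]2[CH:9]=[CH:2][C@:1]1(Br)O2` is a bicycle with an oxygen bridge between C1 and C8. The transition state has the exo shape, with the enal s-cis.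

The saddle point and the minima on both sides were optimised at B3LYP-D3(BJ)/def2-SVP in the gas phase; every other level enters as a single point on those structures. How high is the barrier at each level, and by how much does a change of level move it? The convention comes before any energy: unless something else is named, an energy here is an electronic energy at B3LYP-D3(BJ)/def2-SVP in the gas phase, and a barrier is counted from the separated molecules.

At the level of the geometries the calculation finds a barrier of 13.3 kcal/mol in electronic energy above the separated molecules at B3LYP-D3(BJ)/def2-SVP in the gas phase. The dispersion term can be set apart: at B3LYP-D3(BJ)/def2-SVP, in electronic energy, the D3(BJ) dispersion term lowers the barrier, counted from the separated molecules, by 8.6 kcal/mol. The single points come next, one level after another. One of them yields a barrier of 22.0 kcal/mol in electronic energy above the separated molecules at B3LYP/def2-SVP//B3LYP-D3(BJ)/def2-SVP in the gas phase. With another basis set the result is a barrier of 21.2 kcal/mol in electronic energy above the separated molecules at B3LYP/6-31G(d)//B3LYP-D3(BJ)/def2-SVP in the gas phase. The remaining level gives a barrier of 13.2 kcal/mol in electronic energy above the separated molecules at PBE0-D3(BJ)/def2-TZVP//B3LYP-D3(BJ)/def2-SVP in the gas phase.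

The reaction energies are taken in the same order of levels. The geometry's own level has a reaction energy of -10.8 kcal/mol in electronic energy between the separate, relaxed molecules of the two sides at B3LYP-D3(BJ)/def2-SVP in the gas phase. Then come a reaction energy of -2.2 kcal/mol in electronic energy between the separate, relaxed molecules of the two sides at B3LYP/def2-SVP//B3LYP-D3(BJ)/def2-SVP in the gas phase and a reaction energy of -4.4 kcal/mol in electronic energy between the separate, relaxed molecules of the two sides at B3LYP/6-31G(d)//B3LYP-D3(BJ)/def2-SVP in the gas phase. The remaining single point leaves a reaction energy of -15.7 kcal/mol in electronic energy between the separate, relaxed molecules of the two sides at PBE0-D3(BJ)/def2-TZVP//B3LYP-D3(BJ)/def2-SVP in the gas phase.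

Now the shifts against the geometry's own level. In electronic energy in the gas phase, the change from B3LYP-D3(BJ)/def2-SVP to B3LYP/6-31G(d)//B3LYP-D3(BJ)/def2-SVP raises the barrier, counted from the separated molecules, by 7.9 kcal/mol. In electronic energy in the gas phase, the change from B3LYP-D3(BJ)/def2-SVP to PBE0-D3(BJ)/def2-TZVP//B3LYP-D3(BJ)/def2-SVP moves the barrier, counted from the separated molecules, by 0.1 kcal/mol, which counts as about the same.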